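`[CH:9]#[N+:8][CH2-:2].CC(C)(C)[C:1]#[CH:3]>>CC(C)(C)[C:1]1=[CH:3][CH:9]=[N:8][CH2:2]1`

`[CH:9]#[N+:8][CH2-:2].O=[N+]([O-])c1ccc([C:1]#[CH:3])cc1>>O=[N+]([O-])c1ccc([C:1]2=[CH:3][CH:9]=[N:8][CH2:2]2)cc1`

One class holds both reactions shown: taken from left to right as drawn, either one is a 1,3-dipolar cycloaddition of a nitrile ylide to an alkyne.

The single change between the two is the group on C1: the tert-butyl member carries a tert-butyl group there, the 4-nitrophenyl member a 4-nitrophenyl group. The left-hand side of each reaction holds two separate molecules. One is the nitrile ylide, the same in both members, with a positive charge drawn on N8, a negative charge on the methylene carbon C2, and C9 triple-bonded to N8. The other is a terminal alkyne, with C1 triple-bonded to C3 and the changed group on C1. The right-hand side holds one molecule with a five-membered ring. That ring runs C1, C3, C9, N8, C2 and back to C1, and it has no formal charges. C9-C3 and C2-C1 are the new bonds. No link between two atoms is gone: C3-C1 is triple on the left and double on the right, and the carbon-nitrogen triple bond of the ylide is a double bond on the right. On each side the changed group stands directly on C1, an atom whose bonds change. In the tert-butyl member, the central carbon of the group is bonded to C1. In the 4-nitrophenyl member, a benzene ring carbon is bonded to C1, and the nitro group stands at the opposite ring position, further off.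

The four numbers rest on the structures optimised at B3LYP-D3(BJ)/def2-SVP, on which the harmonic frequencies are computed at the same level; a reaction energy is, for both members, the difference between the separate, relaxed molecules of the two sides, left-hand side subtracted from right-hand side; two reaction energies within 1.0 kcal/mol of each other are too close to call; otherwise the more negative one is named as the lower; what is compared throughout is the reaction energy at B3LYP-D3(BJ)/def2-SVP in the gas phase; in the free energies the temperature is 298.15 K and each molecule is an ideal gas at 1 atm; a product that is one molecule has less free motion than the two reactants had, and only the free energy counts that loss of entropy. The reaction energies in electronic energy are -92.1 kcal/mol (the tert-butyl member) and -93.8 kcal/mol (the 4-nitrophenyl member): the 4-nitrophenyl member is lower in reaction energy by 1.7 kcal/mol. Taken in free energy, the reaction energy is -73.8 kcal/mol in the tert-butyl member's case and -75.3 kcal/mol in the 4-nitrophenyl member's: a difference of 1.5 kcal/mol, and the 4-nitrophenyl member lies lower. The 4-nitrophenyl member's reaction energy less the tert-butyl member's equals the energy of an exchange on paper, in which the 4-nitrophenyl member's reaction runs forwards and the tert-butyl member's backwards. From electronic energy to free energy, +18.3 kcal/mol is the shift of the tert-butyl member's reaction energy and +18.5 kcal/mol that of the 4-nitrophenyl member's; the difference reads -1.7 kcal/mol in electronic energy and -1.5 kcal/mol in free energy and so changes by 0.2 kcal/mol. The count for this class covers 330 pairs built from 305 reactions: the median shift of a reaction energy is 19.2 kcal/mol in size, the median change of a difference 0.4 kcal/mol; eight in ten differences change by 0.8 kcal/mol or less; a lower member is named in electronic energy in 193 pairs; in free energy that member stays lower in 169, gives way in none, and the call is too close in 24; this pair is one of the pairs counted for the class. In the case of one more pair from this class, the difference in electronic energy is kept as the estimate in free energy, with 0.8 kcal/mol either way covering eight cases out of ten; the lower member stays the lower in 169 of 193 pairs that can be ranked; a difference changes by 0.4 kcal/mol in the median, a reaction energy on its own shifts by 19.2 kcal/mol: at least twice as much; the counts compare one setting with the other and give no verdict on the harmonic treatment. In this pair the difference changes by 0.2 kcal/mol, within the rule's 0.8 kcal/mol; in electronic energy as in free energy, the lower reaction energy belongs to the 4-nitrophenyl member.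

How often such an estimate holds was counted on some computed cases of the class; for further cases it may hold less often.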